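The bonds to be made and broken stand in the reaction as drawn, `C[C:8]1=[C:10](Cl)[C:4](=[O:3])[C:1](=[O:9])[O:7]1>>C[C:8]([C:10](Cl)=[C:4]=[O:3])=[O:7].[C-:1]#[O+:9]`. Two bonds break, O7-C1 and C1-C4, and both end at C1. The drawn structures show no new link between atoms that were unconnected; what is made here lies in how many bonds join neighbours already bonded. The reactant is a five-membered ring of O7, C1, C4, C10 and C8, a cyclic ester with a ketone carbonyl directly beside the ester carbonyl. C1 carries O9 and C4 carries O3, and C1 is joined to C4 in the ring. C8 bears the methyl group, C10 bears the chlorine, and these two carbons share the ring's one carbon-carbon double bond. C1 has three neighbours: O9, O7 and C4. Remove O7-C1 and C1-C4, and C1 departs with O9 as carbon monoxide, where C1-O9 rises to a triple bond. One molecule has become two, and the ring is gone. The five atoms left behind, O7, C8, C10, C4 and O3, form an open chain, and O7 and C4 are each one bond short. The drawn product makes up for this by a shift of bonds along the chain. O7-C8 rises to a double bond, C10-C8 drops to a single bond, and C4-C10 rises to a double bond. C4 then carries double bonds to both C10 and O3, the cumulated arrangement of a ketene, and C8 is the carbonyl carbon of a methyl ketone. The methyl group and the chlorine stay on their carbons. How high is the barrier to this fragmentation?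

Energies are electronic, at B3LYP-D3(BJ)/def2-SVP; the barrier is counted from the minimum at the reactant end of the path; each number in a solvent rests on single points at the gas-phase geometries and is set against the gas phase; 0.5 kcal/mol or less counts as about the same. In the calculation the fragmentation has a barrier of 30.7 kcal/mol in the gas phase. Acetonitrile raises the barrier by 3.6 kcal/mol in the conductor-like model and raises it by 5.0 kcal/mol in SMD. Toluene raises the barrier by 1.9 kcal/mol in the conductor-like model and raises it by 3.0 kcal/mol in SMD. In the conductor-like model the barrier comes out 1.7 kcal/mol higher in acetonitrile than in toluene. The charges are IAO charges. The labelled atoms are the ring atoms O7, C1, C4, C10 and C8 of the drawn reactant and the carbonyl oxygens O3 and O9; at them O7-C1 and C1-C4 break, O7-C8 rises to a double bond, C4-C10 rises to a double bond, C10-C8 drops to a single bond, C1-O9 rises to a triple bond, and C4-O3 is drawn double on both sides. At the transition state the labelled atoms bear about as much charge, signs aside, as at the reactant end of the path. In every 100 steps computed alike whose labelled atoms bear about as much charge, signs aside, at the transition state, acetonitrile in the conductor-like model lowers the barrier in 51, raises it in 16 and leaves it about the same in 33: this step belongs to the 16 with the higher barrier; in SMD acetonitrile raises this step's barrier.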